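`O=c1o[cH:3][c:6](-c2ccccc2)[cH:2][cH:9]1.[CH:5]#[CH:8]>>O=C1O[C@H:3]2[C:6](c3ccccc3)=[CH:2][C@@H:9]1[CH:5]=[CH:8]2`

`O=c1o[cH:3][c:6](-c2ccccc2)[cH:2][cH:9]1.CO[C:8]#[CH:5]>>CO[C:8]1=[CH:5][C@@H:9]2C(=O)O[C@H:3]1[C:6](c1ccccc1)=[CH:2]2`

As drawn, from left to right, either reaction is a Diels-Alder reaction of a 2-pyrone with an alkyne.

The one change between the two structures stands on C8 of the alkyne: the hydrogen member has a hydrogen there, and the methoxy member has a methoxy group, joined to C8 through its oxygen. The pyrone is the same molecule in both members, a ring of six atoms made up of the ring oxygen, the carbonyl carbon and the four carbons C9, C2, C6 and C3. C3 is bonded to the ring oxygen, C9 to the carbonyl carbon, and C6 bears a phenyl group. The alkyne brings its two carbons, C5 and C8, joined by a triple bond. In both members two bonds form, C9-C5 and C3-C8, and no bond is drawn as breaking. C9-C2 drops to a single bond, C6-C3 drops to a single bond, and C2-C6 rises to a double bond. C5-C8 is a double bond in the product. The varied group thus sits directly on an atom that gains a bond: C8 is one end of the new C3-C8 bond, while C5 carries a hydrogen in both members. Each product is a bridged bicyclic lactone. Its bridgeheads, C3 and C9, are linked by three bridges of two atoms each: the ring oxygen with the carbonyl carbon, C6 with C2, and C8 with C5.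

Gaps of 1.0 kcal/mol or less are left uncalled; either member's barrier starts from the separated molecules; the barriers are told in electronic energy, all of them at B3LYP-D3(BJ)/def2-SVP; the geometries come from the gas phase for both media.

In the gas phase the calculation gives 17.6 kcal/mol for the hydrogen member and 15.9 kcal/mol for the methoxy member; between the two lies a gap of 1.7 kcal/mol, the methoxy member being the lower.

The hydrogen member's barrier stands at 18.1 kcal/mol and the methoxy member's at 16.9 kcal/mol in a conductor-like polarizable continuum model of toluene, a gap of 1.2 kcal/mol with the methoxy member as the lower.

Going from the gas phase to the conductor-like model of toluene, the barrier of the hydrogen member moves by +0.5 kcal/mol, that of the methoxy member by +1.0 kcal/mol; with its sign, as the methoxy member's barrier less the hydrogen member's, the gap reads -1.7 kcal/mol and then -1.2 kcal/mol: a move of 0.5 kcal/mol.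

For the 533 pairs counted in this class, which 315 reactions make up, the median size of a barrier's move is 0.7 kcal/mol, that of a gap's move 0.2 kcal/mol; 0.5 kcal/mol or less holds for eight of ten gaps; among the 344 pairs with a called gap in the gas phase the order is the same in the conductor-like model of toluene for 320, the other way round for none and too close to call for 24; this pair is one of those counted.

If a further pair of this class is in question, the gap in the conductor-like model of toluene is usually found within 0.5 kcal/mol of the gap in the gas phase; against a gap's 0.2 kcal/mol, a barrier's own median move is 0.7 kcal/mol: twice as much or more; these numbers leave aside how near the continuum model comes to the truth.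

This pair's gap moves by 0.5 kcal/mol, within the 0.5 kcal/mol that eight of ten keep; the methoxy member has the lower barrier in the gas phase and in the conductor-like model of toluene alike: the order holds.

How often such an estimate holds was counted on some computed cases of the class; for further cases it may hold less often.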